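Start with what sits on the reacting atoms in the reaction as drawn: `[CH:4]#[N+:2][NH-:6].CC(C)N1C(=O)[CH:5]=[CH:1]C1=O>>CC(C)N1C(=O)[C@@H:5]2[CH:4]=[N:2][NH:6][C@@H:1]2C1=O`. On the left you have a chain of three heavy atoms. C4 is a carbon with one hydrogen, joined by a triple bond to N2, and N2 bears the formal plus charge. N6, at the other end of the chain, bears one hydrogen and the formal minus charge.

What does the second partner offer you? It is a five-membered ring of one nitrogen and four carbons. That nitrogen carries an isopropyl group and has a carbonyl group on either side of it. The two remaining ring atoms are C5 and C1, joined by a double bond. Each of them bears one hydrogen, and each is bonded to a carbonyl carbon. The isopropyl group stands two bonds away from C5 and two bonds away from C1.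

Now read the product, `CC(C)N1C(=O)[C@@H:5]2[CH:4]=[N:2][NH:6][C@@H:1]2C1=O`. Which new connections do you find? C4 is bonded to C5, and N6 is bonded to C1. So C4-C5 forms and N6-C1 forms in the same step, and the chain of three atoms and the two ring carbons close a new five-membered ring. C4-N2 drops to a double bond, and C5-C1 drops to a single bond. That C5-C1 bond is now the edge shared by the old ring and the new one. Both formal charges are gone as drawn, and N6 keeps its hydrogen.

And the saddle point between these two ends? At the transition state, the reacting atoms form a ring of five atoms: C4, C5, C1, N6 and N2. How high is the barrier to reach it?

No structure was relaxed in a solvent: each number there rests on single points at the gas-phase geometries and is set against the gas phase; energies are electronic, at B3LYP-D3(BJ)/def2-SVP, the barrier counted from the complex of the two partners; 0.5 kcal/mol or less counts as about the same. The calculation gives the step a barrier of 5.4 kcal/mol in the gas phase. The conductor-like model lowers the barrier by 1.8 kcal/mol in acetonitrile and lowers it by 1.0 kcal/mol in toluene. SMD lowers the barrier by 1.3 kcal/mol in acetonitrile and lowers it by 0.6 kcal/mol in toluene. Which of the two continuum models is used, the conductor-like one or SMD, moves the barrier by no more than 0.5 kcal/mol for either solvent. The charges are IAO charges. The labelled atoms are C4, N2 and N6 of the three-atom chain and C5 and C1 of the ring double bond, and at them C4-C5 and N6-C1 form, C4-N2 drops to a double bond and C5-C1 drops to a single bond. The labelled atoms bear 0.22 e less charge, whatever its sign, at the transition state than at the reactant end of the path. Of every 100 steps computed alike whose labelled atoms bear over 0.10 e less charge, signs aside, at the transition state, acetonitrile in the conductor-like model lowers the barrier in 31, leaves it about the same in 36 and raises it in 33: this step is one of the 31 with the lower barrier; in SMD acetonitrile lowers this step's barrier.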